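How high is the barrier for `O=[CH2:7].C=[C:6]=[N:8]C(N)=O>>C=[C:6]([NH:8]C(N)=O)[CH:7]=O`, and what does its transition state look like?

On seeing these structures, the forecaster pictured H7 moving to N8 as C7 bonded to C6 in a tight cycle of four atoms. The forecaster reasoned that C7 and C6 were both electrophilic sites and that neither molecule would offer a nucleophilic carbon for the new bond. The forecaster argued that H7 would have to travel with hydride character toward a nitrogen made less basic by its carbamoyl group. The forecaster judged the formyl carbon-hydrogen bond to be strong and expected it to be largely broken in the four-centre arrangement. The forecaster inferred a figure for the barrier from these demands. The forecaster reasoned that a large driving force and heavy bond reorganisation would place the transition state at the centre. The forecaster expected H7 to stand roughly midway between C7 and N8 and guessed a length for each of its two bonds.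

Now let us go through it slowly, beginning with the molecules themselves. Partner A is `[CH2:7]=O`, which bears H7 and C7, and partner B is `C=[C:6]=[N:8]C(N)=O`, which bears C6 and N8. C7 carries H7, a second hydrogen and a double-bonded oxygen. C6 is doubly bonded to a methylene carbon and to N8, and N8 carries a carbonyl group with an amino group on it. Reading across the arrow, C6-C7 forms, N8-H7 forms, C7-H7 breaks and N8-C6 drops to a single bond.

Let us turn to the geometry. The calculation locates a saddle point with a single imaginary frequency of 1226i cm-1, and the path runs in one stage. Take the carbon side of the migrating hydrogen: the path opens with C7-H7 at 1.11 Å at the reactant end of the path, and the saddle point holds C7-H7 at 1.22 Å at the transition state. The forecast of 1.38 Å for C7-H7 came out 0.16 Å too long. On the nitrogen side, the path ends with N8-H7 at 1.02 Å at the product end of the path, and the saddle point holds N8-H7 at 1.71 Å at the transition state. The forecast of 1.32 Å for N8-H7 came out 0.39 Å too short. The new carbon-carbon bond appears with C6-C7 at 1.61 Å, and the path ends with C6-C7 at 1.49 Å at the product end of the path.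

Energy is the next question. What follows is electronic energy at ωB97M-V/def2-TZVP on geometries from B3LYP-D3(BJ)/def2-SVP in the gas phase wherever nothing else is named, with each barrier counted from the complex of the two partners. The step as a whole carries a -34.2 kcal/mol reaction energy in electronic energy between the minima at the two ends of the path at ωB97M-V/def2-TZVP//B3LYP-D3(BJ)/def2-SVP in the gas phase. To see what the saddle point costs, pull the two partners apart in your mind and price each one's deformation. The 34.2 kcal/mol of electronic energy to distort partner A, the 29.8 kcal/mol of electronic energy to distort partner B and the electronic interaction energy of -5.0 kcal/mol between them add up to the barrier of 59.0 kcal/mol in electronic energy above the separated molecules at B3LYP-D3(BJ)/def2-SVP in the gas phase. Now count from the complex instead. That count opens with a barrier in electronic energy above the complex of the two partners at B3LYP-D3(BJ)/def2-SVP in the gas phase that comes to 68.8 kcal/mol. Keep basis-set superposition in mind: with a double-zeta basis, partners that sit close use each other's basis functions, so the complex and the saddle point both come out a few kcal/mol too low relative to the separated molecules. The calculation then reaches a barrier in electronic energy above the complex of the two partners at M06-2X/def2-TZVP//B3LYP-D3(BJ)/def2-SVP in the gas phase that comes to 76.3 kcal/mol. Last comes a barrier in electronic energy above the complex of the two partners at ωB97M-V/def2-TZVP//B3LYP-D3(BJ)/def2-SVP in the gas phase that comes to 75.4 kcal/mol. The blind forecast of 40.0 kcal/mol for the barrier in electronic energy above the complex of the two partners at ωB97M-V/def2-TZVP//B3LYP-D3(BJ)/def2-SVP in the gas phase came out 35.4 kcal/mol too low.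

That leaves the electrons and the look of the transition state. The charges are IAO charges and the bond orders are of Wiberg's kind, in the IAO basis, at B3LYP-D3(BJ)/def2-SVP. For the frontier orbitals, the gap from the HOMO of partner A to the LUMO of partner B at B3LYP-D3(BJ)/def2-SVP, 6.2 eV, is larger than the gap from the HOMO of partner B to the LUMO of partner A at B3LYP-D3(BJ)/def2-SVP, 5.2 eV. At the saddle point, partner B has given up 0.05 e of charge at the transition state, and partner A has taken up 0.05 e of charge at the transition state.

How far have the bonds come by then? The saddle point carries a bond order of 0.75 for C6-C7 at the transition state, a bond order of 0.18 for N8-H7 and a bond order of 0.66 for C7-H7. Bond by bond, C6-C7 has covered 72% of the way to its product bond order, N8-H7 has covered 19% of the way to its product bond order, and C7-H7 has covered 27% of the way to its product bond order. On average the three forming and breaking bonds stand at 40% of their change in bond order, with a synchronicity of 0.59 at the transition state. The blind forecast that the transition state would be central does not hold: the transition state is early.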